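`c1ccc([N+:7]#[C-:10])nc1.Cl[c:2]1[n:6][n:5][c:11](Cl)[n:9][n:4]1`

I start with what sits where. The isocyanide carbon C10 is terminal, and its nitrogen N7 carries a pyridine ring, attached through the ring carbon next to the pyridine nitrogen. The other molecule is a six-membered ring of two carbons and four nitrogens. C2 and C11 each carry a chlorine and stand opposite each other in that ring. Each has two ring nitrogens beside it: N4 and N6 at C2, N5 and N9 at C11. I write the step out as drawn: `c1ccc([N+:7]#[C-:10])nc1.Cl[c:2]1[n:6][n:5][c:11](Cl)[n:9][n:4]1>>Cl[C@@:2]12[C:10](=[N:7]c3ccccn3)[C@@:11](Cl)([N:5]=[N:6]1)[N:9]=[N:4]2`.

As drawn, from left to right, this step is a [4+1] cycloaddition of an isocyanide to a 1,2,4,5-tetrazine.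

Now I read the bonds. C10 is bound to both C2 and C11 on the right, so C10-C2 and C10-C11 are the two new bonds. C10 becomes a one-atom bridge between C2 and C11. C10-N7 is drawn triple on the left and double on the right. C2-N4, C2-N6, N9-C11 and C11-N5 each drop to a single bond. N4-N9 and N5-N6 each rise to a double bond.

That settles the structures. Now the geometry. The saddle point and the minima on both sides were optimised at B3LYP-D3(BJ)/def2-SVP in the gas phase. Every other level here is a single point on those geometries.

I have three questions. How high is the saddle point above the two molecules? What separates the two sides in energy? How far does each number differ from level to level?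

Unless something else is named, an energy here is an electronic energy at B3LYP-D3(BJ)/def2-SVP in the gas phase and a barrier is counted from the separated molecules. The calculation finds a barrier that comes to 10.6 kcal/mol above the separated molecules, in electronic energy at B3LYP-D3(BJ)/def2-SVP in the gas phase. For the two sides it has a reaction energy of -7.2 kcal/mol between the separate, relaxed molecules of the two sides, in electronic energy at B3LYP-D3(BJ)/def2-SVP in the gas phase. These two numbers are my reference.

I begin with the dispersion term on its own. At B3LYP-D3(BJ)/def2-SVP, in electronic energy, the D3(BJ) dispersion term lowers the barrier, counted from the separated molecules, by 5.4 kcal/mol. Next I take that term away and keep the basis set. On those geometries I now have a barrier that comes to 16.0 kcal/mol above the separated molecules, in electronic energy at B3LYP/def2-SVP//B3LYP-D3(BJ)/def2-SVP in the gas phase. Beside it stands a reaction energy of 0.4 kcal/mol between the separate, relaxed molecules of the two sides, in electronic energy at B3LYP/def2-SVP//B3LYP-D3(BJ)/def2-SVP in the gas phase.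

Now I change the basis set. On the same geometries I get a barrier that comes to 14.1 kcal/mol above the separated molecules, in electronic energy at B3LYP/6-31G(d)//B3LYP-D3(BJ)/def2-SVP in the gas phase. The two sides come with a reaction energy of -2.8 kcal/mol between the separate, relaxed molecules of the two sides, in electronic energy at B3LYP/6-31G(d)//B3LYP-D3(BJ)/def2-SVP in the gas phase. In electronic energy in the gas phase, the change from B3LYP-D3(BJ)/def2-SVP to B3LYP/6-31G(d)//B3LYP-D3(BJ)/def2-SVP raises the barrier, counted from the separated molecules, by 3.5 kcal/mol.

I keep that basis set and change the functional. On those geometries there is a barrier that comes to 10.5 kcal/mol above the separated molecules, in electronic energy at M06-2X/6-31G(d)//B3LYP-D3(BJ)/def2-SVP in the gas phase. Its counterpart for the two sides is a reaction energy of -9.6 kcal/mol between the separate, relaxed molecules of the two sides, in electronic energy at M06-2X/6-31G(d)//B3LYP-D3(BJ)/def2-SVP in the gas phase. In electronic energy in the gas phase, the change from B3LYP-D3(BJ)/def2-SVP to M06-2X/6-31G(d)//B3LYP-D3(BJ)/def2-SVP moves the barrier, counted from the separated molecules, by 0.1 kcal/mol: the two values count as about the same.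

One more functional remains, with two basis sets. On the same geometries I find a barrier that comes to 5.1 kcal/mol above the separated molecules, in electronic energy at PBE0-D3(BJ)/def2-SVP//B3LYP-D3(BJ)/def2-SVP in the gas phase. With it goes a reaction energy of -16.7 kcal/mol between the separate, relaxed molecules of the two sides, in electronic energy at PBE0-D3(BJ)/def2-SVP//B3LYP-D3(BJ)/def2-SVP in the gas phase. In electronic energy in the gas phase, the change from B3LYP-D3(BJ)/def2-SVP to PBE0-D3(BJ)/def2-SVP//B3LYP-D3(BJ)/def2-SVP lowers the barrier, counted from the separated molecules, by 5.5 kcal/mol.

The second basis set comes last. Those geometries now carry a barrier that comes to 7.8 kcal/mol above the separated molecules, in electronic energy at PBE0-D3(BJ)/def2-TZVP//B3LYP-D3(BJ)/def2-SVP in the gas phase. For the two sides I read a reaction energy of -13.8 kcal/mol between the separate, relaxed molecules of the two sides, in electronic energy at PBE0-D3(BJ)/def2-TZVP//B3LYP-D3(BJ)/def2-SVP in the gas phase. In electronic energy in the gas phase, the change from B3LYP-D3(BJ)/def2-SVP to PBE0-D3(BJ)/def2-TZVP//B3LYP-D3(BJ)/def2-SVP lowers the barrier, counted from the separated molecules, by 2.8 kcal/mol.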